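`C=C/[CH:7]=[N+:5](/C)[CH2-:1].C1CC1[C:3]#[CH:9]`

Let us begin with the ring of five atoms in which the bonds change: C1, N5, C7, C9 and C3, going around. On the board we draw the whole step: `C=C/[CH:7]=[N+:5](/C)[CH2-:1].C1CC1[C:3]#[CH:9]>>C=C[C@H:7]1[N:5](C)[CH2:1][C:3](C2CC2)=[CH:9]1`.

The step drawn here, read from left to right, is a 1,3-dipolar cycloaddition of an azomethine ylide to an alkyne.

Now we read the two partners one at a time. In the ylide, N5 carries a formal positive charge and a methyl group, C1 is a methylene end with a formal negative charge, and C7 is double-bonded to N5 and carries a vinyl group. In the alkyne, C3 carries a cyclopropyl group, C9 carries a hydrogen, and these two atoms share the triple bond.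

Across the arrow, two bonds form, and each joins an end of the ylide to an end of the alkyne. C7-C9 links the carbon with the vinyl group to the terminal alkyne carbon. C1-C3 links the methylene end to the carbon with the cyclopropyl group. C7-N5 drops to a single bond. C3 and C9 are joined by a double bond in the product, and N5 is a neutral ring nitrogen with its methyl group. C1 and N5 are bonded on both sides of the arrow, as are C7 and N5, and C3 and C9, so no bond of the ring is drawn as broken. C7 is a stereocentre in the product as drawn.

To set our terms, energies are given in electronic energy at B3LYP-D3(BJ)/def2-SVP in the gas phase and a barrier is counted from the complex of the two partners, unless something else is named. Likewise, the bond orders are of Wiberg's kind, in the IAO basis. The path runs in one stage.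

We keep our eyes on C7 and C9, and on C1 and C3, the atoms that the new bonds join. 25% of the way along the stretch of the path in which the bonds change, the electronic energy at B3LYP-D3(BJ)/def2-SVP in the gas phase lies 7.0 kcal/mol above the complex of the two partners; C7-C9 measures 2.56 Å (bond order 0.16), C1-C3 measures 2.43 Å (0.19).

Where does the transition state lie? The transition state is reached at 30% of the stretch of the path in which the bonds change.

How high is it? The calculation gives a barrier of 7.3 kcal/mol at B3LYP-D3(BJ)/def2-SVP in the gas phase, in electronic energy, above the complex of the two partners. Beside it stands a barrier of 7.5 kcal/mol at ωB97M-V/def2-TZVP//B3LYP-D3(BJ)/def2-SVP in the gas phase, in electronic energy, above the complex of the two partners.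

How far have the forming bonds C7-C9 and C1-C3 come there? The two forming bonds have made 22% of their change in bond order at the transition state, on average: by that measure (under 40% early, over 60% late) it is early; where it lies on the way, in per cent of the stretch, is another measure.

Now the same four atoms again, C7, C9, C1 and C3, in the ring of five. 76% of the way along the stretch of the path in which the bonds change, the electronic energy at B3LYP-D3(BJ)/def2-SVP in the gas phase lies 29.1 kcal/mol below the complex of the two partners; C7-C9 measures 1.97 Å (bond order 0.75), C1-C3 measures 1.73 Å (0.87).

From the point at 76% of that stretch the energy has 41.1 kcal/mol yet to fall to the minimum at the product end of the path. The step as a whole comes out in the calculation as a -70.2 kcal/mol reaction energy at B3LYP-D3(BJ)/def2-SVP in the gas phase, in electronic energy, between the minima at the two ends of the path.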